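`C[CH:2]=[O:7].C/[CH:5]=[CH:6]\[OH:4]`

Three bonds have to change hands in this step: C2-C5 forms, O7-H4 forms, and O4-H4 breaks. The six reacting atoms C2, C5, C6, O4, H4 and O7 close a ring at the transition state, and the enol `C/[CH:5]=[CH:6]\[OH:4]` delivers both the carbon C5 and the hydrogen H4 to the carbonyl partner. In the hydrogen member the whole reaction is `C[CH:2]=[O:7].C/[CH:5]=[CH:6]\[OH:4]>>C[CH:2]([OH:7])[CH:5](C)[CH:6]=[O:4]`; in the hydroxy member it is `C[C:2](O)=[O:7].C/[CH:5]=[CH:6]\[OH:4]>>C[C:2](O)([OH:7])[CH:5](C)[CH:6]=[O:4]`.

The two cases differ in one group only. C2 carries a hydrogen in `C[CH:2]=[O:7]` and a hydroxy group in `C[C:2](=[O:7])O`. The varied group thus sits directly on an atom that receives a new bond, and one atom away from O7, which receives H4. What does this exchange do to the barrier? Where is H4 between its two oxygens at each saddle point? How far apart are the two carbons? Where does each step end?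

On conventions, the level is ωB97M-V/def2-TZVP//B3LYP-D3(BJ)/def2-SVP in the gas phase and the energies are given in electronic energy, unless something else is named; a barrier is counted from the complex of the two partners. The calculation finds that going from the hydrogen member to the hydroxy member raises the barrier in electronic energy above the complex of the two partners at ωB97M-V/def2-TZVP//B3LYP-D3(BJ)/def2-SVP in the gas phase by 15.0 kcal/mol, from 21.4 kcal/mol to 36.4 kcal/mol.

The transition states can now be taken bond by bond. The group stands on C2. For the carbon-carbon contact made at that atom, the calculation gives that C2-C5 at the transition state of the hydrogen member, 2.20 Å, and that bond at the transition state of the hydroxy member, 2.22 Å, are about the same.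

O7 is the neighbour of C2 and the atom that accepts H4. According to the calculation, O7-H4 at the transition state of the hydrogen member, 1.23 Å, is longer than that bond at the transition state of the hydroxy member, 1.14 Å. On the side of the enol oxygen, the calculation gives that O4-H4 at the transition state of the hydroxy member, 1.29 Å, is longer than that bond at the transition state of the hydrogen member, 1.19 Å. Within the hydrogen member, O7-H4 at the transition state of the hydrogen member, 1.23 Å, is longer than O4-H4, 1.19 Å; within the hydroxy member, O4-H4 at the transition state of the hydroxy member, 1.29 Å, is longer than O7-H4, 1.14 Å.

Lengths are one gauge of progress and bond orders another; by bond order is meant the Wiberg bond order in the IAO basis, at B3LYP-D3(BJ)/def2-SVP. By that gauge, at the transition state of the hydrogen member, O4-H4 and O7-H4 are about equally far along, and at the transition state of the hydroxy member, O7-H4 and O4-H4 are about equally far along. Averaged over the three bonds, the calculation finds that the mean share of their change in bond order that the three forming and breaking bonds have made at the transition state of the hydroxy member, 52%, is larger than that at the transition state of the hydrogen member, 43%. As to how evenly the bonds change, the synchronicity at the transition state of the hydrogen member, 0.94, is larger than that at the transition state of the hydroxy member, 0.86. On the position along the path, the calculation finds that the transition state is central in both members.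

The products differ as the reactants do: C2 in `C[CH:2]([OH:7])[CH:5](C)[CH:6]=[O:4]` bears one hydroxy group, and C2 in `CC(C=O)C(C)(O)O` bears two. For the end of the step the calculation gives that the reaction energy in electronic energy between the minima at the two ends of the path at ωB97M-V/def2-TZVP//B3LYP-D3(BJ)/def2-SVP in the gas phase for the hydroxy member, 2.2 kcal/mol, is higher than that for the hydrogen member, -17.7 kcal/mol.

Which position of H4 at the transition state goes with which barrier in this pair? In this pair the lower barrier in electronic energy above the complex of the two partners at ωB97M-V/def2-TZVP//B3LYP-D3(BJ)/def2-SVP in the gas phase goes with the longer O7-H4 distance at the transition state.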